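`CC(C)/[CH:3]=[S+:6]/[O-:5].CC(C)(C)[C:1]#[CH:2]>>CC(C)[C@H:3]1[S:6][O:5][CH:2]=[C:1]1C(C)(C)C`

`CC(C)/[CH:3]=[S+:6]/[O-:5].Fc1ccccc1[C:1]#[CH:2]>>CC(C)[C@H:3]1[S:6][O:5][CH:2]=[C:1]1c1ccccc1F`

The two reactions shown share their class: either one, taken from left to right as drawn, is a 1,3-dipolar cycloaddition of a sulfine (a thiocarbonyl oxide) to an alkyne.

One group separates the two reactions: the tert-butyl member carries a tert-butyl group on C1 of the alkyne, and the 2-fluorophenyl member carries a 2-fluorophenyl group on that carbon. On the left-hand side of each reaction stand two separate molecules. One is the sulfine of both members: C3 bears an isopropyl group and a hydrogen and is double-bonded to S6, which has a formal positive charge, and S6 is joined to O5, which has a formal negative charge. The other is a terminal alkyne with the triple bond C1-C2, and C2 bears a hydrogen. On the right-hand side of each reaction stands one molecule, a five-membered ring that runs C3, S6, O5, C2, C1 and back to C3. Two bonds form in both members: C3-C1 and O5-C2. C3-S6 drops to a single bond. C1-C2 is a double bond on the right-hand side, where the left-hand side has a triple bond. The formal charges on S6 and O5 are gone. The changed group sits directly on C1, an atom whose bonds change: on the alkyne carbon at the left, and on the ring carbon bonded to C3 at the right. In the 2-fluorophenyl member the fluorine is on the benzene-ring carbon next to the one attached to C1.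

Either member's reaction energy is a difference between the separate, relaxed molecules of the two sides: right-hand side less left-hand side; the structures of reactants and products were optimised once, at B3LYP-D3(BJ)/def2-SVP, and both levels use them; neither the kind of energy nor the medium changes: each number is an electronic reaction energy in the gas phase; lower means further towards the negative; at 1.0 kcal/mol or less apart, two reaction energies are too close to call.

The tert-butyl member has a reaction energy of -51.5 kcal/mol at B3LYP/def2-SVP, the 2-fluorophenyl member one of -57.1 kcal/mol: the 2-fluorophenyl member is lower in reaction energy by 5.6 kcal/mol.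

The reaction energies at B3LYP-D3(BJ)/def2-SVP are -62.8 kcal/mol (the tert-butyl member) and -67.4 kcal/mol (the 2-fluorophenyl member), so that the 2-fluorophenyl member lies 4.6 kcal/mol lower.

The difference, the 2-fluorophenyl member's reaction energy less the tert-butyl member's, is itself a reaction energy: that of a formal exchange, the 2-fluorophenyl member's reaction run forwards and the tert-butyl member's run backwards.

The shifts from B3LYP/def2-SVP to B3LYP-D3(BJ)/def2-SVP are -11.3 kcal/mol (the tert-butyl member) and -10.3 kcal/mol (the 2-fluorophenyl member); the difference was -5.6 kcal/mol and becomes -4.6 kcal/mol: a change of 1.0 kcal/mol.

From 461 reactions of this class 566 pairs were formed and counted: signs aside, the median is 8.4 kcal/mol for a reaction energy's shift and 0.7 kcal/mol for a difference's change, and 1.3 kcal/mol bounds the change in eight pairs out of ten; of 429 pairs with a lower member at B3LYP/def2-SVP, that member is still the lower at B3LYP-D3(BJ)/def2-SVP in 390, the other one in 1, and the call is too close in 38; this pair was itself counted.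

On a further pair from this class, the difference at B3LYP-D3(BJ)/def2-SVP can be put equal to the one at B3LYP/def2-SVP, a rule that is off by 1.3 kcal/mol or less eight times out of ten; of the 429 ranked pairs the ranking survives in 390; the 0.7 kcal/mol of a difference compares with 8.4 kcal/mol for a reaction energy on its own: at least double; what is measured is the change of level, not the error of either level.

The rule, applied to this pair, misses by 1.0 kcal/mol, within the 1.3 kcal/mol allowed; the ranking is the same both times: the 2-fluorophenyl member lies lower at B3LYP/def2-SVP and at B3LYP-D3(BJ)/def2-SVP.

How often such an estimate holds was counted on some computed cases of the class; for further cases it may hold less often.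

A basis as small as def2-SVP describes oxidised sulfur poorly. B3LYP-D3(BJ)/def2-SVP puts the reaction energies too low: on the same geometries ωB97M-V/def2-TZVP gives -49.6 kcal/mol for the tert-butyl member and -53.5 kcal/mol for the 2-fluorophenyl member.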